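How high is the barrier for `CSc1ccc([N:7]=[N+:1]=[N-:8])cc1.O=C[CH:6]=[CH2:5]>>CSc1ccc([N:7]2[N:1]=[N:8][CH2:5][C@@H:6]2C=O)cc1`, and what does its transition state look like?

A forecaster with only these structures in view would picture the azide as a three-atom dipole and the terminal alkene as the two-atom partner, and would expect one transition state to close the ring.

The step drawn here, read from left to right, is a 1,3-dipolar cycloaddition of an azide to an alkene.

Partner A is `CSc1ccc([N:7]=[N+:1]=[N-:8])cc1`, which bears N1, N7 and N8, and partner B is `[CH2:5]=[CH:6]C=O`, which bears C5 and C6.

Read the drawing with me before we go on. The three nitrogens form a chain. N7 carries the aryl ring, N1 sits in the middle with a formal positive charge, and N8 stands at the end with a formal negative charge. The ring on N7 also bears a methylthio group in the para position. In partner B, C5 is the methylene end of the double bond, and C6 carries the aldehyde group. Two bonds form, N7-C6 and N8-C5, and these close a ring of five atoms: N7, N1, N8, C5 and C6. The product drawing has N7-N1 and C6-C5 as single bonds, where the reactants have them double.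

Now let us follow the forecast step by step. The forecaster reasoned that the aldehyde group would withdraw electron density from the alkene and make C5 the electrophilic site. The forecaster reasoned that the sulfur-bearing ring would push electron density into the azide and, mistakenly, that this would make N8 its most nucleophilic atom; in an azide that is the substituted nitrogen, here N7. The forecaster concluded that the attack of N8 on C5 would be the main interaction. It expected N8-C5 to be the shorter of the two forming bonds at the transition state, with N7-C6 the longer. The forecaster judged both distances to be still far from those of finished single bonds. The forecaster judged that the nitrogen chain would be only partly bent, and it concluded that the transition state would be central. The forecaster reasoned that joining two molecules would add an entropy penalty to the free energy, and it expected a real barrier even with the favourable pairing.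

With that in mind, we can open the calculation. The path runs in one stage, and its saddle point carries a single imaginary frequency of 387i cm-1. The reacting atoms form a ring of five atoms there. This saddle point is the s-trans form: the carbonyl group on C6 has its oxygen on the side of its bond to C6 away from the double bond C6-C5.

Take the new bond at the methylene end. The optimised structure has N8-C5 measuring 1.98 Å at the transition state. The forecast of 2.15 Å for N8-C5 came out 0.17 Å too long.

At the other end of the forming ring, the same structure has N7-C6 measuring 2.20 Å. The forecast of 2.35 Å for N7-C6 came out 0.15 Å too long, which counts as a hit.

For scale, the finished ring has N8-C5 measuring 1.48 Å at the product end of the path and N7-C6 measuring 1.46 Å.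

Lengths are one measure, and the bonding itself is another. By bond order is meant the Wiberg bond order in the IAO basis, by charge the IAO charge, at B3LYP-D3(BJ)/def2-SVP. The saddle point has a bond order of 0.46 for N8-C5 at the transition state and a bond order of 0.29 for N7-C6. N8-C5 has covered 46% of the way to its product bond order, and N7-C6 has covered 30% of the way to its product bond order. In the azide chain and the alkene, the computed structure has a bond order of 1.41 for N7-N1, a bond order of 2.04 for N1-N8 and a bond order of 1.44 for C6-C5. Of the stretching of the two forming bonds in the imaginary mode, N8-C5 makes up 72%. On average the two forming bonds stand at 38% of their change in bond order at the transition state. The blind forecast that the transition state would be central does not hold: the saddle point is early.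

That leaves the energy, so here is how it is counted. Energies are given in free energy (low modes after Grimme, 1 atm) at ωB97M-V/def2-TZVP//B3LYP-D3(BJ)/def2-SVP in the gas phase, unless something else is named, and a barrier is counted from the separated molecules. Across the whole step, the calculation gives a reaction energy of -10.0 kcal/mol in free energy (low modes after Grimme, 1 atm) between the separate, relaxed molecules of the two sides at ωB97M-V/def2-TZVP//B3LYP-D3(BJ)/def2-SVP in the gas phase.

Reaching the saddle point has a price for each partner, and the contact between them pays some of it back. The 22.9 kcal/mol of electronic energy to distort partner A, the 7.4 kcal/mol of electronic energy to distort partner B and the electronic interaction energy of -19.2 kcal/mol between them add up to the barrier of 11.1 kcal/mol in electronic energy above the separated molecules at B3LYP-D3(BJ)/def2-SVP in the gas phase.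

You asked how high the barrier is, and here is the answer in free energy: the computed path has a barrier in free energy (low modes after Grimme, 1 atm) above the separated molecules at ωB97M-V/def2-TZVP//B3LYP-D3(BJ)/def2-SVP in the gas phase that comes to 32.4 kcal/mol. The blind forecast of 26.0 kcal/mol for the barrier in free energy (low modes after Grimme, 1 atm) above the separated molecules at ωB97M-V/def2-TZVP//B3LYP-D3(BJ)/def2-SVP in the gas phase came out 6.4 kcal/mol too low.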